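Notes to self on the closure of `CC(/C=C/N)=[O+]/[O-]` to `CC1(/C=C/N)OO1`. What the forecaster could see: the two drawn structures, the bonds that change, the level and the medium, and the questions asked. What it could not see: any energy, length, bond order or charge from the calculation.

Reading off the drawing, with labels: `C[C:5](/C=C/N)=[O+:2]/[O-:7]>>C[C:5]1(/C=C/N)[O:7][O:2]1`. C5 carries a methyl group, a vinyl group with an amino group at its other end, and the inner oxygen O2, which has the formal positive charge. O7 sits on O2 and has the formal negative charge. In the product the new bond C5-O7 closes a three-membered ring made of C5, O2 and O7. The C5-O2 bond drops to a single bond.

The forecaster reasoned that the substituents count mainly through what they do for the open reactant. It thought that the methyl group would change little. The forecaster argued that the nitrogen lone pair would push electron density through the double bond toward C5 and the two oxygens. It reasoned that this conjugation would be available in the open form and would be largely gone once C5 is a saturated ring carbon. The reactant should therefore be stabilised against both the transition state and the product, and the barrier was expected to come out raised over that of a methyl-only analogue. For the geometry, the forecaster pictured O7 swinging toward C5 with the new bond still stretched beyond an ordinary single bond. It judged that the other bonds of the unit would be only partly relaxed there, and it concluded that the transition state would be central.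

Now the calculation, geometry to start with. The optimised saddle point has a C5-O7 distance of 2.04 Å at the transition state, and the ring ends up with a C5-O7 distance of 1.40 Å at the product end of the path. On that saddle-point length, the blind forecast of 1.95 Å for C5-O7 at the transition state was 0.09 Å too short, which counts as a hit.

Next question: how high is the climb? Convention for my energies: what follows is electronic energy at ωB97M-V/def2-TZVP on geometries from B3LYP-D3(BJ)/def2-SVP in the gas phase wherever nothing else is named, with each barrier counted from the minimum at the reactant end of the path. Across the three functionals, the barrier in electronic energy above the minimum at the reactant end of the path in the gas phase, always with the saddle point and the minima on both sides as optimised at B3LYP-D3(BJ)/def2-SVP, comes to 25.9 kcal/mol at B3LYP-D3(BJ)/def2-SVP, 25.2 kcal/mol at M06-2X/def2-TZVP and 23.4 kcal/mol at ωB97M-V/def2-TZVP. The blind forecast of 24.0 kcal/mol for the barrier in electronic energy above the minimum at the reactant end of the path at ωB97M-V/def2-TZVP//B3LYP-D3(BJ)/def2-SVP in the gas phase was 0.6 kcal/mol too high, which counts as a hit. Beyond the saddle point the closure ends with a -11.6 kcal/mol reaction energy in electronic energy between the minima at the two ends of the path at ωB97M-V/def2-TZVP//B3LYP-D3(BJ)/def2-SVP in the gas phase.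

Then the electronic side of the saddle point. Definitions: charges are IAO charges and bond orders are Wiberg bond orders in the IAO basis, at B3LYP-D3(BJ)/def2-SVP. The analysis finds C5-O7 with a bond order of 0.28 at the transition state and C5-O2 with a bond order of 1.18. Charges, reactant beside saddle point for each atom: O7 goes from a charge of -0.50 e on O7 at the reactant end of the path to a charge of -0.49 e on O7 at the transition state. For C5 the pair is a charge of 0.28 e on C5 at the reactant end of the path and a charge of 0.40 e on C5 at the transition state. As for the shape of the path, along the path the bonds change in one stage. How far along is the new bond? Counted by bond order, C5-O7 has made 11% of its change in bond order at the transition state. Where the saddle point sits on the path: the blind forecast that the transition state would be central does not hold: the saddle point is early.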